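The case under discussion is `C1C[C:3](=[O+:1][O-:8])C1.CC[SH:2]>>CC[S:2][C:3]1([O:1][OH:8])CCC1`. The step drawn here, read from left to right, is an addition of the S-H bond of a single thiol molecule across a carbonyl oxide, computed in the gas phase. Two bonds have to be made, C3-S2 and O8-H2, and one has to be broken, S2-H2. On the left stands a carbonyl oxide built on a four-membered carbocycle, whose other three ring atoms are methylene carbons. Its C3 carries O1 by a double bond; O1 bears the formal positive charge and is joined to the terminal O8, which bears the formal negative charge. The partner is ethanethiol, in which S2 carries an ethyl group and H2. H2 passes from S2 to O8, and C3-O1 drops to a single bond. On the right stands one molecule with no formal charges, a hydroperoxide. Its C3 has four neighbours: two ring carbons, S2 of the ethylthio group, and O1 of the hydroperoxy group, whose terminal O8 carries the former H2. The two levels differ in how the energy is computed, not in the structures: the geometries are those of B3LYP-D3(BJ)/def2-SVP; reaction energies are differences between the separate, relaxed molecules of the two sides; all energies are electronic energies in the gas phase. This step's reaction energy is -41.6 kcal/mol at B3LYP/def2-SVP and -49.0 kcal/mol at B3LYP-D3(BJ)/def2-SVP; that is a shift of -7.4 kcal/mol. Among the 92 steps counted for this class, the shift has a median of -8.5 kcal/mol, eight of ten from -9.9 kcal/mol to -7.4 kcal/mol; among those counted, this step lies at the upper end of that span. Given a further step of the class, the class's rule gives that step's reaction energy at B3LYP-D3(BJ)/def2-SVP as the one at B3LYP/def2-SVP less 8.5 kcal/mol, allowing 1.4 kcal/mol, as far as that span reaches from the median; it is the shift's spread that the margin measures: how near either level comes to the true value is another matter. For this step the rule yields -41.6 kcal/mol less 8.5 kcal/mol, that is -50.1 kcal/mol; the value computed at B3LYP-D3(BJ)/def2-SVP is -49.0 kcal/mol; the difference, 1.1 kcal/mol, is inside the margin; the rule aside, 7.4 kcal/mol separates the value at B3LYP/def2-SVP from the value at B3LYP-D3(BJ)/def2-SVP.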